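A: On seeing `Oc1ccc([C@H:9]([CH2:7][CH:5]=[CH2:6])[CH:1]=[CH2:2])cc1`, the forecaster thought of a sigmatropic shift across a hexadiene. The drawn structures fix the bookkeeping. C7-C9 breaks, C6-C2 forms, and the product is `Oc1ccc(/[CH:9]=[CH:1]\[CH2:2][CH2:6][CH:5]=[CH2:7])cc1`.

B: And the ring of reacting atoms?

A: Six carbons: C9, C1, C2 on one side and C7, C5, C6 on the other. The forecaster pictured them in a chair.

B: The hydroxyphenyl group stands on C9. What did the forecaster make of that?

A: The forecaster reasoned that the two allyl parts would carry some radical-like character at their ends. It reasoned that the aryl ring could spread that character at C9. From this it expected C7-C9 to be stretched a good way at the saddle point. It expected C6-C2 to close more tightly, since the forecaster thought that end had no substituent to help it.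

B: And the height of the barrier?

A: The forecaster argued that the aryl group should stabilise the saddle point. It also expected the product to profit from conjugation of the new double bond with the ring. Against that, the forecaster thought the cis double bond of the product would force the aryl group into a pseudoaxial place on the chair, which it expected to cost something. Weighing the two, it guessed its barrier.

B: Where along the path did it put the saddle point?

A: The forecaster judged the reorganisation of the bonds to be synchronous in character. It therefore expected a central transition state.

B: Then to the calculation. How does the path run?

A: In the calculation the path runs in one stage, and the saddle point has a single imaginary frequency of 471i cm-1.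

B: What is the geometry there, starting with the new bond?

A: The optimised saddle point has C6-C2 measuring 2.18 Å at the transition state. On that distance, the forecast of 2.05 Å for C6-C2 was 0.13 Å too short, which counts as a hit.

B: For scale, where does that bond end up?

A: The far minimum shows C6-C2 measuring 1.54 Å at the product end of the path.

B: Now the bond that is lost.

A: It starts with C7-C9 measuring 1.55 Å at the reactant end of the path. The saddle point then has C7-C9 measuring 2.14 Å at the transition state. The forecast of 2.15 Å for C7-C9 was 0.01 Å too long, which counts as a hit.

B: Side by side, how do the two distances stand?

A: C6-C2 at the transition state, 2.18 Å, is longer than C7-C9, 2.14 Å.

B: Lengths are one gauge. What do the bond orders say?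

A: A word on definitions: bond orders are Wiberg bond orders in the IAO basis and charges are IAO charges, at B3LYP-D3(BJ)/def2-SVP. The two sigma contacts show a C6-C2 bond order of 0.40 at the transition state and a C7-C9 bond order of 0.43.

B: And the four bonds inside the allyl parts?

A: On the side of C9 there are a C9-C1 bond order of 1.37 and a C1-C2 bond order of 1.50. The other side has a C5-C7 bond order of 1.43 and a C6-C5 bond order of 1.49.

B: How far have the two sigma bonds come?

A: C6-C2 has made 40% of its change in bond order, and C7-C9 has made 56% of its change in bond order. As a single figure, on average the two forming and breaking bonds stand at 48% of their change in bond order. Regarding the place of the saddle point, the blind forecast that the transition state would be central holds: the saddle point is central.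

B: Does charge move at the ends of the new bond?

A: C6 goes through C6 with a charge of -0.30 e at the reactant end of the path and C6 with a charge of -0.26 e at the transition state. For its partner the values are C2 with a charge of -0.30 e at the reactant end of the path and C2 with a charge of -0.26 e at the transition state.

B: Now energies. What is the convention?

A: Throughout, energies are given in electronic energy at ωB97X-D/def2-SVP//B3LYP-D3(BJ)/def2-SVP in the gas phase, unless something else is named, and a barrier is counted from the minimum at the reactant end of the path. The two minima are linked by a reaction energy of -3.2 kcal/mol in electronic energy between the minima at the two ends of the path at ωB97X-D/def2-SVP//B3LYP-D3(BJ)/def2-SVP in the gas phase.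

B: Does a surrounding medium matter for the climb?

A: With the polar continuum, going from the gas phase to the SMD (solvation model based on density) continuum model of acetonitrile at B3LYP-D3(BJ)/def2-SVP, in electronic energy, moves the barrier, counted from the reactant at its lowest located minimum, by 0.3 kcal/mol, which counts as about the same. For the other medium, going from the gas phase to the SMD (solvation model based on density) continuum model of toluene at B3LYP-D3(BJ)/def2-SVP, in electronic energy, moves the barrier, counted from the reactant at its lowest located minimum, by 0.2 kcal/mol, which counts as about the same.

B: What do the other functionals give for the climb?

A: One of them yields a barrier of 31.5 kcal/mol in electronic energy above the minimum at the reactant end of the path at B3LYP-D3(BJ)/def2-SVP in the gas phase. Another yields a barrier of 36.3 kcal/mol in electronic energy above the minimum at the reactant end of the path at M06-2X/6-311+G(d,p)//B3LYP-D3(BJ)/def2-SVP in the gas phase.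

B: And at the reference level?

A: There the climb comes out as a barrier of 39.3 kcal/mol in electronic energy above the minimum at the reactant end of the path at ωB97X-D/def2-SVP//B3LYP-D3(BJ)/def2-SVP in the gas phase. The blind forecast of 32.5 kcal/mol for the barrier in electronic energy above the minimum at the reactant end of the path at ωB97X-D/def2-SVP//B3LYP-D3(BJ)/def2-SVP in the gas phase was 6.8 kcal/mol too low.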